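`C/[C:3](O)=[C:9](\N)[C:6](=[O:7])[OH:2]`

A methyl group and a hydroxyl group sit on C3, an amino group and a carboxylic acid group sit on C9, and C3 and C9 share a double bond in the reactant of the step `C/[C:3](O)=[C:9](\N)[C:6](=[O:7])[OH:2]>>C[C:3](O)([OH:2])[C:9](N)=[C:6]=[O:7]`. The steps classed with this one are steps that start from one molecule, taken from two public data sets and computed anew; they share one pattern of bonds with it: a carbon-oxygen bond forms, a carbon-oxygen bond breaks, a carbon-carbon single bond becomes a double bond and a carbon-carbon double bond becomes a single bond. Membership goes by the changing bonds and by which of them share an atom, not by what else the molecule bears; the largest member has 10 non-hydrogen atoms. The reactant is an enol that carries an amino group on its second alkene carbon, and as drawn it holds no ring. The acid carbon C6 bears the doubly bonded O7 and the hydroxyl oxygen O2. O2 is bonded to C6, C6 to C9 and C9 to C3, a chain that places O2 three bonds from C3. In this step the hydroxyl group passes from C6 to C3: C3-O2 forms and C6-O2 breaks. C9-C3 drops to a single bond, and C6-C9 rises to a double bond. At the saddle point C3, O2, C6 and C9 form a four-membered ring, with O7 outside it. In the product `C[C:3](O)([OH:2])[C:9](N)=[C:6]=[O:7]`, C3 bears two hydroxyl groups and a methyl group, which makes it a geminal diol carbon, and C6 is the central carbon of a ketene, doubly bonded to both C9 and O7, with the amino group on C9.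
Electronic energies in the gas phase, barriers from the minimum at the reactant end of the path; both levels on geometries from B3LYP-D3(BJ)/def2-SVP. Between B3LYP-D3(BJ)/def2-SVP and ωB97M-V/def2-TZVP this step's barrier moves by -2.7 kcal/mol: from 61.5 kcal/mol to 58.8 kcal/mol. In its class, 302 steps computed alike, the same change comes to +0.7 kcal/mol in the median and to between -1.5 kcal/mol and +4.4 kcal/mol in eight of ten: this step lies under the lower end of that span. A median move of +0.7 kcal/mol is less than the scatter around it: the allowance counts for more than the median; what carries over to a next step computed alike is the barrier at B3LYP-D3(BJ)/def2-SVP plus the class's median, with an allowance of 3.7 kcal/mol, as an estimate of the barrier at ωB97M-V/def2-TZVP: it held in eight of ten or more of these steps. Left as it stands, this step's 61.5 kcal/mol at B3LYP-D3(BJ)/def2-SVP lies 2.7 kcal/mol from its barrier at ωB97M-V/def2-TZVP; once the median is added the distance is 3.4 kcal/mol (the sum: 62.2 kcal/mol): within the allowance; here the barrier at B3LYP-D3(BJ)/def2-SVP taken as it is lies nearer than the sum; the allowance is the longer of the span's two sides from the median, so a step beyond the end nearer the median can still lie within the allowance. The 302 steps counted include this step.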